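On the azide side of `Fc1c(F)c(F)c([N:5]=[N+:6]=[N-:2])c(F)c1F.NC(=O)[CH:4]=[CH2:9]>>NC(=O)[C@@H:4]1[N:5](c2c(F)c(F)c(F)c(F)c2F)[N:6]=[N:2][CH2:9]1`, a pentafluorophenyl ring sits directly on N5, the inner nitrogen of a chain that runs on through N6 to N2; on the alkene side, a carboxamide group sits on C4, and its partner C9 is a plain methylene end.

The step drawn here, read from left to right, is a 1,3-dipolar cycloaddition of an azide to an alkene.

The two molecules on the left are pentafluorophenyl azide, `[N-:2]=[N+:6]=[N:5]c1c(F)c(F)c(F)c(F)c1F`, and acrylamide, `[CH2:9]=[CH:4]C(N)=O`. The azide chain is drawn with a positive formal charge on N6 and a negative formal charge on N2, and both N5 and N2 are doubly bonded to N6. In acrylamide, a double bond joins C4 and C9, and C4 carries one hydrogen. The right side holds a single molecule, `NC(=O)[C@H:4]1[CH2:9][N:2]=[N:6][N:5]1c1c(F)c(F)c(F)c(F)c1F`, with a five-membered ring made of C4, N5, N6, N2 and C9. Two bonds form: N5-C4 joins the nitrogen bearing the fluorinated ring to the carbon bearing the carboxamide group, and N2-C9 joins the terminal azide nitrogen to the methylene carbon. The double bonds between N5 and N6 and between C4 and C9 are gone: N5-N6 drops to a single bond, and C4-C9 drops to a single bond. N5 ends up with three single bonds, to the fluorinated ring, to N6 and to C4. C4 bears four different substituents in the product and is drawn with one defined configuration. The product carries no formal charges.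

Both levels are run on one set of geometries, from B3LYP-D3(BJ)/def2-SVP; all energies are electronic energies in the gas phase; each reaction energy is taken between the separate, relaxed molecules of the two sides.

This step's reaction energy is -20.1 kcal/mol at B3LYP/def2-SVP and -28.3 kcal/mol at B3LYP-D3(BJ)/def2-SVP: the reaction energy shifts by -8.2 kcal/mol.

In this class, with 636 steps counted, the shift has a median of -7.5 kcal/mol, eight of ten from -9.2 kcal/mol to -6.0 kcal/mol; among those counted, this step lies inside that span.

As to a further step of the class, the class's rule gives that step's reaction energy at B3LYP-D3(BJ)/def2-SVP as the one at B3LYP/def2-SVP less 7.5 kcal/mol, give or take 1.7 kcal/mol, that span's farthest reach from its median; that margin is on the change of level alone.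

Worked on this step, -20.1 kcal/mol less 7.5 kcal/mol makes -27.6 kcal/mol, where B3LYP-D3(BJ)/def2-SVP gives -28.3 kcal/mol; the two values lie 0.7 kcal/mol apart, inside the margin.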